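Question: for the cycloaddition `Cl[C:6]([CH:5]=[CH2:1])=[CH2:8].O=C1NC(=O)[CH:4]=[CH:2]1>>O=C1NC(=O)[C@@H:4]2[CH2:8][C:6](Cl)=[CH:5][CH2:1][C@H:2]12`, how far does the computed barrier depend on the level at which the energy is evaluated?

Answer. Start with the groups around the reacting atoms. In the diene `Cl[C:6]([CH:5]=[CH2:1])=[CH2:8]` the chain runs C1, C5, C6, C8. C1 and C8 are the two methylene ends, C5 carries one hydrogen, and C6 carries the chlorine. In the second molecule, `O=C1NC(=O)[CH:4]=[CH:2]1`, C2 and C4 are the two ends of a ring double bond, and each of them sits next to a carbonyl group; the two carbonyl groups are joined through a nitrogen that bears a hydrogen. This ring has five atoms as drawn.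

Comparing with the product `O=C1NC(=O)[C@@H:4]2[CH2:8][C:6](Cl)=[CH:5][CH2:1][C@H:2]12` shows what must happen. C1-C2 forms and C8-C4 forms. C1-C5 drops to a single bond, C6-C8 drops to a single bond, and C2-C4 drops to a single bond. C5-C6 rises to a double bond, and the chlorine stays on C6.

At the saddle point the reacting atoms form a ring of six atoms, and the arrangement is exo. The saddle point and the minima on both sides were optimised at B3LYP-D3(BJ)/def2-SVP in the gas phase; the other levels are single points on those structures.

Two things are open. What does going from the geometry's own level to each of the other levels do to the barrier? And how high is the barrier at each of them?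

A convention comes before any energy: energies are given in electronic energy at B3LYP-D3(BJ)/def2-SVP in the gas phase, unless something else is named, and a barrier is counted from the separated molecules.

The shifts are taken with the neighbouring basis set ahead of the other functional. For the change of basis set, set against B3LYP-D3(BJ)/def2-SVP, B3LYP-D3(BJ)/6-31G(d)//B3LYP-D3(BJ)/def2-SVP moves the barrier, counted from the separated molecules, by 0.9 kcal/mol, which counts as about the same, both in electronic energy in the gas phase. For the change of both functional and basis set, set against B3LYP-D3(BJ)/def2-SVP, PBE0-D3(BJ)/def2-TZVP//B3LYP-D3(BJ)/def2-SVP moves the barrier, counted from the separated molecules, by 0.4 kcal/mol, which counts as about the same, both in electronic energy in the gas phase.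

Now the barriers themselves: keeping the structures of the saddle point and of the minima on both sides as B3LYP-D3(BJ)/def2-SVP gave them, the barrier in electronic energy above the separated molecules in the gas phase is 8.9 kcal/mol at B3LYP-D3(BJ)/def2-SVP, 8.1 kcal/mol at B3LYP-D3(BJ)/6-31G(d) and 9.4 kcal/mol at PBE0-D3(BJ)/def2-TZVP.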